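`COc1ccc([C:8]2=[CH:1][C@@H:5](C)[C:2](=[O:9])[CH2:3]2)cc1`

Let us put the ketone on the board and read off what stands where. We have a five-membered ring with one carbonyl group in it. The carbonyl carbon C2 carries O9 and has two neighbours: the methylene carbon C3 on one side, and on the other C5, which bears a methyl group and a hydrogen. C5 is joined to C1, C1 is double-bonded to C8, and C8 carries the methoxyphenyl group and closes the ring to C3. The two starting structures, `COc1ccc([C:8]2=[CH:1][C@@H:5](C)[C:2](=[O:9])[CH2:3]2)cc1` and `COc1ccc([C:8]2=[CH:1][C@H:5](C)[C:2](=[O:9])[CH2:3]2)cc1`, are drawn alike except for the configuration at C5. They are mirror images, and either enantiomer can take either of the two paths that follow.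

Now the fork. On either path C5-C2 breaks and C3-C2 breaks, and C2 leaves with O9 as carbon monoxide. Among the four remaining ring carbons, C5-C1 rises to a double bond, C8-C3 rises to a double bond, and C1-C8 drops to a single bond; in the departing carbon monoxide, C2-O9 rises to a triple bond. We write the Z-alkene path as `COc1ccc([C:8]2=[CH:1][C@@H:5](C)[C:2](=[O:9])[CH2:3]2)cc1>>COc1ccc([C:8](/[CH:1]=[CH:5]\C)=[CH2:3])cc1.[C-:2]#[O+:9]` and the E-alkene path as `COc1ccc([C:8]2=[CH:1][C@H:5](C)[C:2](=[O:9])[CH2:3]2)cc1>>COc1ccc([C:8](/[CH:1]=[CH:5]/C)=[CH2:3])cc1.[C-:2]#[O+:9]`. The bonds are the same on both, and the name of the alkene tells the paths apart.

What would one expect from the structures alone? The forecaster reasoned that the whole difference would lie in how the methyl on C5 swings as the ring opens. The forecaster pictured the methyl turning outward into open space on the way to the E-alkene. The methyl would press toward C3 and the aryl group when turning inward on the way to the Z-alkene; the forecaster mistakenly had it pressing on the hydrogen of C1 as well, though an inward turn takes it away from that hydrogen. The forecaster argued that the methoxyphenyl group would stabilise both dienes equally. A simple alkyl group at a breaking terminus should also prefer to rotate outward. The forecaster expected that the E-alkene path would have the lower barrier. It also guessed a definite size for the gap between the two barriers.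

For the energies from here on, the level is ωB97M-V/def2-TZVP//B3LYP-D3(BJ)/def2-SVP in the gas phase and the energies are given in electronic energy, unless something else is named; a barrier is counted from the reactant at its lowest located minimum. On the pair of barriers, the blind forecast that the E-alkene path would have the lower barrier holds: the barrier in electronic energy above the reactant at its lowest located minimum at ωB97M-V/def2-TZVP//B3LYP-D3(BJ)/def2-SVP in the gas phase on the E-alkene path, 55.2 kcal/mol, is lower than that on the Z-alkene path, 60.7 kcal/mol. The blind forecast of 3.0 kcal/mol for the gap by which the E-alkene path would lie below the other, both barriers taken in electronic energy above the reactant at its lowest located minimum at ωB97M-V/def2-TZVP//B3LYP-D3(BJ)/def2-SVP in the gas phase, came out 2.5 kcal/mol too small.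

We walk to the saddle points next, with one convention in hand: by bond order is meant the Wiberg bond order in the IAO basis, at B3LYP-D3(BJ)/def2-SVP. On the Z-alkene path the two breaking bonds come to 2.14 Å for C5-C2 and 2.16 Å for C3-C2 at the Z-alkene transition state. In bond order, C5-C2 has made 61% of its change in bond order and C3-C2 has made 60% of its change in bond order. C5-C2 and C3-C2 are about equally far along at the Z-alkene transition state, and the Z-alkene transition state is late.

Over on the E-alkene path the same two bonds show 2.18 Å for C5-C2 and 2.06 Å for C3-C2 at the E-alkene transition state. Here C5-C2 has made 62% of its change in bond order, while C3-C2 has made 54% of its change in bond order. The E-alkene transition state is central.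

With both saddle points on the board, we return to the energies. The E-alkene path is favoured over the Z-alkene path, of the paths computed, and the barrier in electronic energy above the reactant at its lowest located minimum at ωB97M-V/def2-TZVP//B3LYP-D3(BJ)/def2-SVP in the gas phase of the Z-alkene path lies 5.5 kcal/mol above that of the E-alkene path. At the far side of each path stand the separated products, where the reaction energy in electronic energy between the separate, relaxed molecules of the two sides at ωB97M-V/def2-TZVP//B3LYP-D3(BJ)/def2-SVP in the gas phase on the E-alkene path, 25.3 kcal/mol, is lower than that on the Z-alkene path, 27.7 kcal/mol.

Now we set the two saddle points side by side, one bond at a time. For C5-C2, C5-C2 at the Z-alkene transition state, 2.14 Å, is shorter than that bond at the E-alkene transition state, 2.18 Å, and the share of its change in bond order that C5-C2 has made at the E-alkene transition state, 62%, and that at the Z-alkene transition state, 61%, are about the same. For C3-C2, C3-C2 at the Z-alkene transition state, 2.16 Å, is longer than that bond at the E-alkene transition state, 2.06 Å, and the share of its change in bond order that C3-C2 has made at the E-alkene transition state, 54%, is smaller than that at the Z-alkene transition state, 60%.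

Does the C3-C2 distance at the transition state go along with the barrier in this pair? In this pair the lower barrier in electronic energy above the reactant at its lowest located minimum at ωB97M-V/def2-TZVP//B3LYP-D3(BJ)/def2-SVP in the gas phase goes with the shorter C3-C2 distance at the transition state.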